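`c1ccc([C:5]#[N+:1][N-:9][C:8]2=[C:6]([CH3:3])CCC2)cc1`

Two bonds are our business today: H3-C3 has to break and H3-C5 has to form, as you can read off the reaction as drawn, `c1ccc([C:5]#[N+:1][N-:9][C:8]2=[C:6]([CH3:3])CCC2)cc1>>c1ccc(/[CH:5]=[N:1]/[N:9]=[C:8]2/CCC[C:6]2=[CH2:3])cc1`. What do you see on the left? Start at C5, which bears the phenyl ring and is joined to N1 by a triple bond. N1 carries the formal positive charge, and its neighbour N9 carries the formal negative charge. N9 is bonded to C8, and C8 is joined by a double bond to C6; both of these carbons belong to a ring. Where is the hydrogen that moves? H3 sits on C3, the methyl carbon attached to C6. Now go to the right. What has become of C5? It carries H3 and is joined to N1 by a double bond, and both formal charges are gone. C8-N9 rises to a double bond, C6-C8 drops to a single bond, and C3-C6 rises to a double bond, so C3 is now a methylene end on the ring. What stays untouched? The phenyl ring and the three methylene carbons of the five-membered ring are drawn alike on both sides.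

As drawn, from left to right, this step is a [1,6] shift of hydrogen from a methyl group, cis to the dipole on the far carbon of the vinyl group, to the nitrile carbon of an N-vinyl nitrile imine, giving an azine. This shift is one of two rival steps of this nitrile imine, and this calculation does not show it to beat the other, ring closure to a 4H-pyrazole.

The drawing leaves two things open: where the transition state lies and how high it stands. Two conventions now: energies are given in electronic energy at B3LYP-D3(BJ)/def2-SVP in the gas phase and a barrier is counted from the minimum at the reactant end of the path, unless something else is named, and bond orders are Wiberg bond orders in the IAO basis.

Keep your eye on H3 and on its two neighbours, C3 and C5. In the calculation, at 4% of the stretch of the path in which the bonds change, the electronic energy at B3LYP-D3(BJ)/def2-SVP in the gas phase is 11.9 kcal/mol above the minimum at the reactant end of the path, with H3-C5 at 1.98 Å (bond order 0.05), H3-C3 at 1.11 Å (0.89).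

Where does the transition state lie? The transition state comes at 49% of the stretch of the path in which the bonds change. And how high does it stand? The calculation gives a 22.8 kcal/mol barrier at B3LYP-D3(BJ)/def2-SVP in the gas phase, in electronic energy, above the minimum at the reactant end of the path. Beside it stands a 23.9 kcal/mol barrier at ωB97M-V/def2-TZVP//B3LYP-D3(BJ)/def2-SVP in the gas phase, in electronic energy, above the minimum at the reactant end of the path. Is that point early or late, then? Early or late is judged here by the bond orders: on average the two forming and breaking bonds have come 48% of their way at the transition state (early under 40%, late over 60%), which makes it central; the place on the way, in per cent of the stretch, is a second measure. Along the path the bonds change in one stage.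

Look once more at H3-C5 and H3-C3. On the computed path, at 51% of the stretch of the path in which the bonds change, the electronic energy at B3LYP-D3(BJ)/def2-SVP in the gas phase is 22.6 kcal/mol above the minimum at the reactant end of the path, with H3-C5 at 1.33 Å (bond order 0.49), H3-C3 at 1.40 Å (0.43).

The point at 51% of that stretch is not the path's end: its energy stands 46.2 kcal/mol above the minimum at the product end of the path. The step as a whole has a reaction energy of -23.6 kcal/mol at B3LYP-D3(BJ)/def2-SVP in the gas phase, in electronic energy, between the minima at the two ends of the path.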